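`[Pd+:7](<-[OH:2][B-:3]([c:6]1cccs1)([OH:8])[OH:1])(<-[P:9](C)(C)C)[c:5]1ccc(C)c2cc(-c3[nH:4]c(-c4cc5c(cc4)cc(C(O)=O)cc5)cc3)oc12`

Next to Pd7 sit a benzofuran ring, bound through C5, and a boronate, bound through O2: `[Pd+:7](<-[OH:2][B-:3]([c:6]1cccs1)([OH:8])[OH:1])(<-[P:9](C)(C)C)[c:5]1ccc(C)c2cc(-c3[nH:4]c(-c4cc5c(cc4)cc(C(O)=O)cc5)cc3)oc12>>[Pd:7](<-[OH:2][B:3]([OH:8])[OH:1])(<-[P:9](C)(C)C)([c:5]1c2c(cc(o2)-c2[nH:4]c(cc2)-c2ccc3cc(C(=O)O)ccc3c2)c(cc1)C)[c:6]1sccc1`. Pd7 carries trimethylphosphine through P9. B3 carries three hydroxyl groups, those of O1, O2 and O8, and a thienyl ring through C6. The benzofuran holds a methyl group and a pyrrole, whose nitrogen bears H4 and whose opposite flank bears a naphthalene with a carboxylic acid. The change drawn is a transmetalation from boron to palladium. C6 leaves B3 for Pd7, and C6 already touches Pd7 at the start, though the drawing shows no bond between the two. A neural network potential named OrbMol v2 yielded both energies and geometries.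

The forecaster took the cationic, square-planar palladium centre as already set up for the transfer, with the boronate anchored and no ligand needing to leave. Little reorganisation seemed necessary. It judged the electron-rich thiophene carbon on anionic boron a strong nucleophile toward the metal, and it expected a modest barrier, paid mostly for tightening the ring through palladium, oxygen, boron and carbon and for placing that carbon opposite the strongly donating phosphine. The thienyl ring was expected to tilt, its pi system bridging boron and palladium, which pointed to a fairly early to central saddle point. Boron was then to relax to a neutral boric acid held weakly through O2. The collapse of charge separation in the zwitterion, strongly favourable in the gas phase, together with the new bond from metal to carbon, made the step look clearly exothermic, though the forecaster thought the weak oxygen donor and the opposed thienyl and phosphine ligands would limit the gain.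

The potential was fitted to ωB97M-V with def2-TZVPD. At the transition state C6 stands opposite P9, and O2 opposite C5. Pd7-C6 is 2.11 Å in the transition structure, against 2.38 Å at the start and 2.05 Å at the end, and at the start C6-B3 is 1.65 Å, at the transition state 2.10 Å. For the forming bond at the transition state the guess was 2.16 Å, 0.05 Å too long. For the breaking bond at the transition state the guess stood at 1.92 Å, 0.18 Å too short. Pd7-C5 stays at 1.98 Å throughout. Pd7-O2 is 2.14 Å at the start and 2.17 Å in the transition state, and Pd7-P9 stands at 2.28 Å at the transition state, against 2.22 Å at the start and 2.33 Å at the end. At the start the sum of the three oxygen-boron-oxygen angles at B3 is 330°, at the transition state 347°, at the end 360°. B3-O2 runs from 1.55 Å at the start to 1.47 Å at the transition state and to 1.40 Å at the end. From the pyrrole side, the contact H4···O8 passes from 2.0 Å at the start to 2.4 Å at the transition state and to 3.8 Å at the end, while the distance H4···O1 goes from 4.3 Å through 4.6 Å at the transition state to 2.1 Å.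

Gas-phase electronic energy is meant, counted from the starting form. The step crosses a barrier of 13.8 kcal/mol. The path began from one initial conformer. The guess of 8.0 kcal/mol for the barrier ended up 5.8 kcal/mol too low. The end lies 1.9 kcal/mol below the start, leaving a return barrier of 15.7 kcal/mol. On the end minus the start the forecaster said -18.0 kcal/mol, which is 16.1 kcal/mol too low. The other steps of the cycle were not calculated.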